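As drawn, the reaction `N#CC[N:8]=[N+:4]=[N-:2].COC(=O)C[C:7]#[CH:1]>>COC(=O)C[c:7]1[n:2][n:4][n:8](CC#N)[cH:1]1` joins an azide whose N8 carries a cyanomethyl group to an alkyne whose C7 carries a methylene carbon bound to an ester group, with a hydrogen on C1. In the second case the azide is `[N-:2]=[N+:4]=[N:8]c1c(F)c(F)c(F)c(F)c1F`, with a pentafluorophenyl ring on N8, and the alkyne stays `[CH:1]#[C:7]CC(=O)OC`. N2 is the terminal nitrogen of the azide and N4 the central one. Two bonds form: N8-C1 and N2-C7. Each product is a triazole bearing the varied group on N8. The varied group therefore stands directly on a reacting atom. In the cyanomethyl case one saturated carbon separates the cyano group from N8; in the pentafluorophenyl case a ring carbon is bonded to N8 directly.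

The forecaster reasoned that the alkyne would be an essentially neutral partner and that the whole difference would lie on the azide substituent. It expected the cyanomethyl group to withdraw through one saturated carbon alone, with no conjugation to the azide. The forecaster argued that five fluorines on a ring bound directly to N8 would pull the accepting orbital of the azide down further. It reasoned that this ring would also stabilise the negative character building on the azide fragment. It judged that the ortho fluorines should leave this electronic gain uncancelled. It concluded that the pentafluorophenyl member would have the lower barrier and that the margin would be moderate.

The setting, unless another is named: electronic energy, ωB97M-V/def2-TZVP//B3LYP-D3(BJ)/def2-SVP, the gas phase, with a barrier measured from the separated molecules. The blind forecast that the pentafluorophenyl member would have the lower barrier holds: the barrier in electronic energy above the separated molecules at ωB97M-V/def2-TZVP//B3LYP-D3(BJ)/def2-SVP in the gas phase for the pentafluorophenyl member, 17.4 kcal/mol, is lower than that for the cyanomethyl member, 19.1 kcal/mol. As for the size of the gap, the blind forecast of 2.0 kcal/mol for the gap by which the pentafluorophenyl member would lie below the other, both barriers taken in electronic energy above the separated molecules at ωB97M-V/def2-TZVP//B3LYP-D3(BJ)/def2-SVP in the gas phase, came out 0.3 kcal/mol too large, which counts as a hit. The barrier in electronic energy above the separated molecules at ωB97M-V/def2-TZVP//B3LYP-D3(BJ)/def2-SVP in the gas phase of the pentafluorophenyl member lies 1.7 kcal/mol below that of the cyanomethyl member. For comparison, the barrier in electronic energy above the separated molecules at B3LYP-D3(BJ)/def2-SVP in the gas phase for the pentafluorophenyl member, 11.5 kcal/mol, is lower than that for the cyanomethyl member, 13.4 kcal/mol.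

Now the transition states. The group that varies stands on N8. The bond to ask about next is N8-C1, and then N2-C7. The optimised structures have N8-C1 at 2.21 Å and N2-C7 at 2.20 Å at the transition state of the cyanomethyl member and N8-C1 at 2.22 Å and N2-C7 at 2.10 Å at the transition state of the pentafluorophenyl member. By bond order is meant the Wiberg bond order in the IAO basis, at B3LYP-D3(BJ)/def2-SVP. The two members are about the same in the N8-C1 distance, the share of its change in bond order that N8-C1 has made and the share of its change in bond order that N2-C7 has made, all at the transition state. N8-C1 and N2-C7 are about equally far along at the transition state of the cyanomethyl member, and N2-C7 and N8-C1 are about equally far along at the transition state of the pentafluorophenyl member. The remaining distance is N2-C7: N2-C7 at the transition state of the pentafluorophenyl member, 2.10 Å, is shorter than that bond at the transition state of the cyanomethyl member, 2.20 Å. Along the path, the transition state is early in both members. Where the step ends, the reaction energy in electronic energy between the separate, relaxed molecules of the two sides at ωB97M-V/def2-TZVP//B3LYP-D3(BJ)/def2-SVP in the gas phase for the pentafluorophenyl member, -73.6 kcal/mol, is higher than that for the cyanomethyl member, -76.7 kcal/mol.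

How does the barrier go with the N2-C7 distance at the transition state?

In this pair the lower barrier in electronic energy above the separated molecules at ωB97M-V/def2-TZVP//B3LYP-D3(BJ)/def2-SVP in the gas phase goes with the shorter N2-C7 distance at the transition state.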